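`[CH2:4]=[CH:3][CH:1]=[O:5].C1CO[CH:6]=[CH:8]C1`

Looking at the two drawings, the forecaster thought at once of a cycloaddition in which both new bonds would close in one transition state. The forecaster reasoned that the ring oxygen of the enol ether should push density onto C8, and that the carbonyl oxygen should draw density away from C4. The main interaction was therefore expected to run from C8 to C4, so that C4-C8 should be the tighter contact at the saddle point. The forecaster argued that C6 would take on positive character only as that contact developed, so O5-C6 was expected to stay much more open. For the barrier, the forecaster assumed an entropic cost of bringing two molecules into one, which it thought would sit on top of the electronic part. The forecaster judged that the reaction should release free energy and that the new bonds would still be stretched, so it expected an early transition state.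

Let us put the names on the board before we go on: partner A is `[CH2:4]=[CH:3][CH:1]=[O:5]`, which bears C1, C3, C4 and O5, and partner B is `[CH:8]1=[CH:6]OCCC1`, which bears C6 and C8. The whole step reads `[CH2:4]=[CH:3][CH:1]=[O:5].C1CO[CH:6]=[CH:8]C1>>C1CO[C@@H:6]2[O:5][CH:1]=[CH:3][CH2:4][C@@H:8]2C1`. From the drawing alone we see that C4-C8 forms and O5-C6 forms. C4-C3, C1-O5 and C6-C8 each drop to a single bond, and C3-C1 rises to a double bond. The reacting atoms form a ring of six at the transition state, and the path we look at is the exo one.

Now we go to the geometry, one contact at a time. On the carbon-carbon side, the optimised saddle point has C4-C8 at 1.99 Å at the transition state. The forecast of 2.05 Å for C4-C8 is 0.06 Å longer than the calculated value and counts as a hit. We move across the ring to the carbon-oxygen contact, where the same structure shows O5-C6 at 2.30 Å. For this second distance, the forecast of 2.70 Å for O5-C6 is 0.40 Å longer than the calculated value.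

How does the motion through the saddle point divide between the two contacts? The structure has a single imaginary frequency of 514i cm-1, and in that mode C4-C8 makes up 84% of the stretching of the two forming bonds in the imaginary mode.

Next we ask how much bonding is in place, and for that we need a convention: the charges are IAO charges and the bond orders are of Wiberg's kind, in the IAO basis, at B3LYP-D3(BJ)/def2-SVP. With that settled, we find that C4-C8 stands at 52% of its change in bond order at the transition state, while O5-C6 stands at 22% of its change in bond order. We can also write down that on average the two forming bonds stand at 37% of their change in bond order. On where the saddle point lies along the path, the blind forecast that the transition state would be early holds: the saddle point is early.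

What about the electrons that pass between the two molecules? In the calculation, partner A has taken up 0.29 e of charge at the transition state.

That leaves the energies, so we fix their convention here: energies are given in free energy (harmonic, 1 M) at ωB97M-V/def2-TZVP//B3LYP-D3(BJ)/def2-SVP in the gas phase, unless something else is named, and a barrier is counted from the separated molecules. Across the whole step the calculation gives a reaction energy in free energy (harmonic, 1 M) between the separate, relaxed molecules of the two sides at ωB97M-V/def2-TZVP//B3LYP-D3(BJ)/def2-SVP in the gas phase that comes to -16.1 kcal/mol. For the climb itself we write up a barrier in free energy (harmonic, 1 M) above the separated molecules at ωB97M-V/def2-TZVP//B3LYP-D3(BJ)/def2-SVP in the gas phase that comes to 36.2 kcal/mol. Set against that number, the blind forecast of 28.5 kcal/mol for the barrier in free energy (harmonic, 1 M) above the separated molecules at ωB97M-V/def2-TZVP//B3LYP-D3(BJ)/def2-SVP in the gas phase lies 7.7 kcal/mol under the calculated value.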